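`N#C[C:1]1=[C:4](c2ccccc2F)[C@H:5]2O[C@@H:3]1[CH:8]=[CH:9]2>>N#C[c:1]1[c:4](-c2ccccc2F)[cH:5]o[cH:3]1.[CH:9]#[CH:8]`

`N#C[C:1]1=[C:4](c2ccco2)[C@H:5]2O[C@@H:3]1[CH:8]=[CH:9]2>>N#C[c:1]1[c:4](-c2ccco2)[cH:5]o[cH:3]1.[CH:9]#[CH:8]`

The two reactions shown share their class: either one, taken from left to right as drawn, is a retro-Diels-Alder loss of an alkyne from a 7-oxanorbornadiene to a furan.

Same in both members: the left-hand side is one bicyclic molecule, a carbon ring with an oxygen bridging C3 and C5 and a cyano group on C1. The right-hand side is two molecules: a furan ring built from C1, C4, C5, C3 and that oxygen, plus acetylene, which holds C8 and C9. Note to self on the bonds, and this goes for both members. C5-C9 and C3-C8 are lost. No bond forms between atoms that were unbonded on the left. The rest is a reshuffling among atoms already bonded. Reading the furan ring in its alternating form, C5-C4 and C1-C3 rise to double bonds, while C4-C1 drops to a single bond. C8-C9, a double bond on the left, is a triple bond on the right.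

The one change is the group on C4. The 2-fluorophenyl member has a benzene ring there, with fluorine on the ring carbon next to the one bound to C4. The 2-furyl member has a furan ring there, bound through the ring carbon next to its oxygen. On both sides the group sits directly on C4, an atom of C5-C4 and C4-C1. C4 is next to C5, an end of the lost C5-C9, and two bonds from C3. On the right the group stands on the furan ring, and the acetylene carries none of it.

Lower means more negative or less positive, and a lower member is named only where the two differ by more than 1.0 kcal/mol; only the kind of energy changes; level and medium stay B3LYP-D3(BJ)/def2-SVP and the gas phase; a reaction energy is, for both members, the difference between the separate, relaxed molecules of the two sides, left-hand side subtracted from right-hand side; reactants and products keep the structures optimised at B3LYP-D3(BJ)/def2-SVP, where their harmonic frequencies are computed as well; each free energy is that of ideal gases at 1 atm and 298.15 K; both reactions split one molecule into two; the entropy gained with the new free motion enters only the free energy, with a minus sign.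

The 2-fluorophenyl member has a reaction energy of 19.4 kcal/mol in electronic energy, the 2-furyl member one of 20.4 kcal/mol: too close to call, the difference being 1.0 kcal/mol.

The 2-fluorophenyl member's reaction energy in free energy amounts to 4.1 kcal/mol, the 2-furyl member's to 5.3 kcal/mol; the two differ by 1.2 kcal/mol, with the 2-fluorophenyl member the lower.

The 2-furyl member's reaction energy less the 2-fluorophenyl member's equals the energy of an exchange on paper, in which the 2-furyl member's reaction runs forwards and the 2-fluorophenyl member's backwards.

From electronic energy to free energy, -15.3 kcal/mol is the shift of the 2-fluorophenyl member's reaction energy and -15.1 kcal/mol that of the 2-furyl member's; the difference was +1.0 kcal/mol and becomes +1.2 kcal/mol: a change of 0.2 kcal/mol.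

From 157 reactions of this class 202 pairs were formed and counted: one reaction energy shifts by 15.3 kcal/mol and a pair's difference by 0.3 kcal/mol (median sizes); in eight pairs out of ten the difference changes by 1.3 kcal/mol at most; 108 pairs can be ranked in electronic energy, and in free energy the ranking is unchanged in 94, reversed in none and lost, as too close, in 14; the pairs counted for the class include this pair.

If a pair is a new one of this class, estimate the difference in free energy by the one in electronic energy; eight times out of ten the two lie within 1.3 kcal/mol; in 94 of the 108 ranked pairs the lower member stays the same; a difference changes by 0.3 kcal/mol in the median, a reaction energy on its own shifts by 15.3 kcal/mol: at least twice as much; the accuracy of the harmonic treatment is not what these counts test.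

In this pair the difference changes by 0.2 kcal/mol, within the rule's 1.3 kcal/mol; no ranking can be given in electronic energy; in free energy the 2-fluorophenyl member is the lower.

How often such an estimate holds was counted on some computed cases of the class; for further cases it may hold less often.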